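Look at the drawing with me and read off the groups on the atoms that react: `CCC(=O)[C:1]1=[CH:6][C:2](=O)[C:8](=[O:5])[O:7]1>>CCC(=O)[C:1]([CH:6]=[C:2]=O)=[O:7].[C-:8]#[O+:5]`. As drawn, from left to right, this step is a loss of carbon monoxide from a furan-2,3-dione to an alpha-oxoketene. What is the reactant? It is a five-membered ring of four carbons and one oxygen. Which groups sit where? C8 bears the carbonyl oxygen O5 and stands between the ring oxygen O7 and C2, a ketone carbonyl carbon. C1, bonded to O7, carries the propanoyl group, and C6, joined to C1 by a double bond, carries one hydrogen. What stands on the product side? You get two molecules. One is an open chain in which C1 bears the propanoyl group and O7 as a ketone oxygen, and C6 links C1 to C2, the central carbon of the ketene. The other is carbon monoxide, made of C8 and O5. Which bonds are gone? O7-C8 breaks and C8-C2 breaks. Is any pair of atoms newly joined? None is drawn. O7-C1 rises to a double bond, C2-C6 rises to a double bond, and C6-C1 drops to a single bond. C8-O5, double in the ring, is drawn triple in carbon monoxide, with a formal negative charge on C8 and a formal positive charge on O5. By reaction energy is meant the difference between the separate, relaxed molecules of the two sides; one set of geometries, optimised at B3LYP-D3(BJ)/def2-SVP, serves both levels; the comparison is of electronic energies in the gas phase. This step's reaction energy is 13.8 kcal/mol at B3LYP-D3(BJ)/def2-SVP and 7.1 kcal/mol at B3LYP-D3(BJ)/def2-TZVP; the shift is -6.7 kcal/mol. Over 350 counted steps of this class, the shift has a median of -6.6 kcal/mol, eight of ten from -7.7 kcal/mol to -6.1 kcal/mol; among those counted, this step lies inside that span. Given a further step of the class, its reaction energy at B3LYP-D3(BJ)/def2-SVP less 6.6 kcal/mol stands for the one at B3LYP-D3(BJ)/def2-TZVP, with a margin of 1.1 kcal/mol, that span's farthest reach from its median; what the margin covers is the shift's spread among the counted steps, not the error of either level. This step by the rule: 13.8 kcal/mol less 6.6 kcal/mol comes to 7.2 kcal/mol, where B3LYP-D3(BJ)/def2-TZVP gives 7.1 kcal/mol, 0.1 kcal/mol away, inside the margin.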